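What happens to the atoms in `C[C:3](=O)[N:9](C)/[C:5](C)=[N:6]/C(F)F>>C[C:3](=O)[N:6](C(F)F)/[C:5](C)=[N:9]/C`, and what barrier does the calculation give for that step?

One bond has to be made, C3-N6, and one has to be broken, C3-N9. The step drawn here, read from left to right, is a 1,3-shift of an acyl group between the two nitrogens of an amidine.

Start with the reactant on the left. Its amidine core is the chain N9, C5, N6, with C5 in the middle, joined to both nitrogens. C5 also carries a methyl group, and it is bonded to N6 by the drawn double bond and to N9 by a single bond. N9 has three neighbours: C5, a methyl group and the acetyl group, attached through C3. N6 has two neighbours: C5 and a difluoromethyl group, whose carbon bears one hydrogen and two fluorine atoms. C3 is the carbonyl carbon of the acetyl group: it bears a doubly bonded oxygen, a methyl group and N9. As drawn, the difluoromethyl group stands trans to N9 across C5-N6.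

The acetyl group is the one group that changes its nitrogen. The methyl group on N9, the difluoromethyl group on N6 and the methyl group on C5 all stay on their atoms.

In the product, `C/[N:9]=[C:5](\C)[N:6]([C:3](C)=O)C(F)F`, C3-N6 is the new bond, N9-C5 rises to a double bond and C5-N6 drops to a single bond. N6 now bears the acetyl group beside its difluoromethyl group, and the methyl group on N9 stands trans to N6 as drawn.

Both barriers are electronic energies in the gas phase, counted from the reactant at its lowest located minimum, on geometries from B3LYP-D3(BJ)/def2-SVP. 28.4 kcal/mol at B3LYP/def2-SVP, 28.9 kcal/mol at B3LYP-D3(BJ)/def2-SVP: this step's barrier moves by +0.5 kcal/mol between the two. The class's own record, 49 steps computed alike: a median move of +0.1 kcal/mol, eight of ten from -0.8 kcal/mol to +0.8 kcal/mol: this step lies inside that span. Between B3LYP/def2-SVP and B3LYP-D3(BJ)/def2-SVP the class's median move is small, +0.1 kcal/mol: on a next step of this class computed alike it is the allowance that counts: 0.9 kcal/mol around the barrier at B3LYP/def2-SVP with the median added, as in eight of ten or more of these steps. For this step the sum is 28.5 kcal/mol and the barrier at B3LYP-D3(BJ)/def2-SVP 28.9 kcal/mol: 0.4 kcal/mol apart, within the allowance; with nothing added the two barriers lie 0.5 kcal/mol apart; this step is itself among the 49 steps counted.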